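Right, look at the drawing with me: `CC[C:2](=[O:4])[N-:8][N+:1]#[C:7]c1ccccc1>>CC[c:2]1[o:4][c:7](-c2ccccc2)[n:1][n:8]1`. As drawn, from left to right, this step is a ring closure of an N-acyl nitrile imine to a 1,3,4-oxadiazole.

What sits on the atoms that react? Read the left side from the ethyl end. An ethyl group sits on C2, and C2 also carries a double bond to O4, so that end of the molecule is a carbonyl group. The third neighbour of C2 is N8, and N8 bears a formal negative charge. N8 is bonded to N1, which bears a formal positive charge. N1 is joined by a triple bond to C7, and C7 carries a phenyl group.

Now count along that chain: O4, C2, N8, N1, C7. That makes five atoms, with O4 at one end and C7 at the other. What has to happen for a ring to close? The two ends must join, so C7-O4 forms. Which other bonds change between the two drawings? C2-O4 drops to a single bond. N8-C2 gains double-bond character. C7-N1 drops to a double bond. The bond between the two nitrogens stands on both sides of the arrow. Is any atom lost? No: the two drawings hold the same atoms.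

And what is new in the product, `CC[c:2]1[n:8][n:1][c:7](-c2ccccc2)[o:4]1`? It has a five-membered ring of C2, O4, C7, N1 and N8. O4 now bridges the two ring carbons, C2 still bears the ethyl group and C7 the phenyl group, and N8 and N1 carry no formal charge.

Barriers from the reactant at its lowest located minimum, in electronic energy, in the gas phase, on geometries optimised at B3LYP-D3(BJ)/def2-SVP. -1.2 kcal/mol: by so much this step's barrier moves from B3LYP/def2-SVP, 7.7 kcal/mol, to B3LYP-D3(BJ)/def2-SVP, 6.5 kcal/mol. Among the 97 steps of its class computed alike the median move is -1.1 kcal/mol; between -1.2 kcal/mol and -0.8 kcal/mol lie eight of ten: this step lies at the lower edge of that span. In eight of ten or more of these steps the class's median, added to the barrier at B3LYP/def2-SVP, gave the barrier at B3LYP-D3(BJ)/def2-SVP to within 0.3 kcal/mol: on a next step of the class computed alike allow for that much. For this step too the sum came within the allowance: 6.6 kcal/mol, 0.1 kcal/mol from its barrier at B3LYP-D3(BJ)/def2-SVP; taken as it is, the barrier at B3LYP/def2-SVP misses that at B3LYP-D3(BJ)/def2-SVP by 1.2 kcal/mol; this step is one of the 97 steps counted.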